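A: The forecaster thought of the methoxy group the moment it saw the structures. The step as drawn is `CO/[C:7](=[CH:5]\CCC[CH:4]=[CH2:1])[CH:6]=[CH2:8]>>CO[C:7]1=[CH:6][CH2:8][CH2:1][C@@H:4]2CCC[C@@H:5]21`.

B: What kind of step is that?

A: The step drawn here, read from left to right, is an intramolecular Diels-Alder reaction.

B: Read the drawing for me.

A: C5, C7, C6 and C8 make up the diene chain, with the methoxy group on C7. C4 and C1 are the alkene carbons, and a tether of three methylene groups joins C5 to C4. The bonds C5-C4 and C8-C1 form. C7-C6 rises to a double bond, while C5-C7, C6-C8 and C4-C1 each drop to a single bond. The product as drawn holds a six-membered ring fused to a five-membered ring.

B: And the methoxy group, what was made of it?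

A: The forecaster reasoned that it would feed electron density into the diene and concentrate the highest occupied orbital on C5.

B: What did that suggest for the barrier?

A: The forecaster reasoned that the tether and the methoxy group would lower the barrier somewhat, and that an unactivated alkene would leave the interaction weakly polarised. It guessed a value for the electronic barrier from that.

B: And the two new bonds?

A: The forecaster expected C5-C4 to be the shorter of them at the transition state. It reasoned that C5 would be the electron-rich end and that the short tether would hold it near C4. C8-C1 should stay longer, the forecaster argued. The forecaster expected neither bond to be near its final length, so it pictured a central transition state.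

B: Now the calculation. What does it say of the path?

A: The path runs in one stage.

B: On what footing do the energies stand?

A: For the energies, the level is ωB97M-V/def2-TZVP//B3LYP-D3(BJ)/def2-SVP in the gas phase, the energies are given in electronic energy and a barrier is counted from the minimum at the reactant end of the path, unless something else is named.

B: How high is the climb?

A: The calculation gives a barrier of 24.8 kcal/mol in electronic energy above the minimum at the reactant end of the path at ωB97M-V/def2-TZVP//B3LYP-D3(BJ)/def2-SVP in the gas phase. The blind forecast of 28.0 kcal/mol for the barrier in electronic energy above the minimum at the reactant end of the path at ωB97M-V/def2-TZVP//B3LYP-D3(BJ)/def2-SVP in the gas phase turned out 3.2 kcal/mol too high.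

B: And the step as a whole?

A: For the whole step there is a reaction energy that comes to -45.1 kcal/mol in electronic energy between the minima at the two ends of the path at ωB97M-V/def2-TZVP//B3LYP-D3(BJ)/def2-SVP in the gas phase.

B: Take me to the saddle point, bond by bond.

A: The optimised structure has C5-C4 at 2.33 Å at the transition state. The forecast of 2.15 Å for C5-C4 turned out 0.18 Å too short. At the other end of the diene stands C8-C1 at 2.22 Å. The forecast of 2.45 Å for C8-C1 turned out 0.23 Å too long. The guess that C5-C4 would be the shorter of the two does not hold. For scale, the path ends with C5-C4 at 1.55 Å at the product end of the path and C8-C1 at 1.53 Å.

B: How far have the bonds come in terms of bond order?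

A: Charges are IAO charges and bond orders are Wiberg bond orders in the IAO basis, at B3LYP-D3(BJ)/def2-SVP. On that measure, C5-C4 stands at 31% of its change in bond order at the transition state, and C8-C1 stands at 37% of its change in bond order. The diene chain carries a C7-C6 bond order of 1.31, a C5-C7 bond order of 1.44 and a C6-C8 bond order of 1.51. The alkene carbons share a C4-C1 bond order of 1.55. The two forming bonds have made 34% of their change in bond order on average, and the structure has a synchronicity of 0.92 at the transition state.

B: So what is the character of this saddle point?

A: The blind forecast that the transition state would be central does not hold: this is an early transition state.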